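Before anything changes, the reactant side as drawn holds two separate molecules: `O[CH:4]=[O:6].[CH3:9][CH2:7][OH:2]>>[CH2:9]=[CH2:7].O[CH:4]([OH:6])[OH:2]`. One is a carboxylic acid with a formyl hydrogen, a carbonyl oxygen and a hydroxyl group on one carbon; the other is a two-carbon alcohol, a methyl group joined to a methylene that bears the hydroxyl group. As drawn, O2-C4 and H9-O6 form, while C9-H9 and C7-O2 break. To name the two, partner A is `[O:6]=[CH:4]O`, which bears C4 and O6, and partner B is `[CH3:9][CH2:7][OH:2]`, which bears O2, H9, C7 and C9. In the computed path, at either end of the path the molecules lie side by side in one complex.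

Bond by bond, the Wiberg order (IAO basis, at B3LYP-D3(BJ)/def2-SVP) at the reactant end of the path, then at the transition state, then at the product end: O2-C4 0.02, 0.62, 0.93; H9-O6 0.01, 0.37, 0.82; C9-H9 0.95, 0.49, 0.02; C7-O2 0.97, 0.46, 0.00; C4-O6 1.82, 1.28, 1.00; C7-C9 1.03, 1.34, 2.00. O2 is the hydroxyl oxygen of the alcohol and C4 the carbonyl carbon of the acid; H9 is a methyl hydrogen and O6 the carbonyl oxygen, and among the bonds that form or break the one furthest along at the transition state is O2-C4, which forms, at 66% of its change in bond order; the one least far along is H9-O6, which forms, at 44%. H9-O6 and C9-H9 make up 49% and 48% of the stretching of the four forming and breaking bonds in the transition state's imaginary mode (1291i cm-1): the largest shares.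

Again reactant end, transition state, product end of the path: the named atoms' IAO charges, at B3LYP-D3(BJ)/def2-SVP, in e: C4 0.43, 0.46, 0.47; O6 -0.44, -0.55, -0.53; H9 0.15, 0.26, 0.35; C9 -0.39, -0.48, -0.28; C7 -0.02, -0.05, -0.27; O2 -0.54, -0.49, -0.56. For the hydrogen that leaves the methyl carbon C9, the calculation finds that on the way to the transition state H9 has become more positive by 0.11 e: the largest such shift among the named atoms. Seen over the whole alcohol, hydroxyl group included, partner B as a whole bears a net charge of +0.16 e at the transition state: it has given up that much negative charge to the other partner. Reactant end of the path, transition state, product end: in that order, the sum of the Wiberg orders of the changing bonds that end at one atom: H9 (H9-O6 and C9-H9): 0.96, 0.86, 0.84, the transition state's neither the lowest nor the highest of the three by as much as 0.10. With the six reacting atoms joined in one ring at the transition state, the step has a barrier in electronic energy above the separated molecules at ωB97M-V/def2-TZVP//B3LYP-D3(BJ)/def2-SVP in the gas phase that comes to 62.5 kcal/mol.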